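Start with the drawing: `[CH:3]#[N+:7][CH2-:8].CCC[C:9]1=[CH:1]CCC1>>CCC[C@:9]12CCC[C@H:1]1[CH2:8][N:7]=[CH:3]2`. On the left-hand partner, C3 carries one hydrogen and is joined to N7, while C8 is a methylene end with a formal negative charge. Neither end of this dipole carries a substituent. The other partner is an alkene inside a five-membered ring. Its carbon C9 carries the propyl group and its carbon C1 carries a single hydrogen.

The step drawn here, read from left to right, is a 1,3-dipolar cycloaddition of a nitrile ylide to an alkene.

Two bonds form, C3-C9 and C8-C1, and C9-C1 drops to a single bond. C9 becomes a quaternary carbon that still holds the propyl group. The product `CCC[C@@]12C=NC[C@@H]1CCC2` has two five-membered rings sharing one bond, and its nitrogen has a double bond to the former methine carbon.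

From the structures one would expect a very reactive dipole. The forecaster reasoned that the ylide had no stabilising aryl or ester group and was a very high-energy species. It thought the propyl-bearing carbon C9 and the ring would add a penalty to the barrier. For the overall change, the forecaster reasoned that two pi systems would give way to two new sigma bonds and a stable carbon-nitrogen double bond. It expected a downhill step. It thought the quaternary carbon and the fused rings would temper that a little.

Now to the size of the climb. Unless the sentence names something else, read every energy as electronic energy at ωB97M-V/def2-TZVP on geometries from B3LYP-D3(BJ)/def2-SVP in the gas phase and every barrier as measured from the separated molecules. The plainest figure for this step is a barrier of 10.0 kcal/mol in electronic energy above the separated molecules at ωB97M-V/def2-TZVP//B3LYP-D3(BJ)/def2-SVP in the gas phase. The blind forecast of 11.0 kcal/mol for the barrier in electronic energy above the separated molecules at ωB97M-V/def2-TZVP//B3LYP-D3(BJ)/def2-SVP in the gas phase was 1.0 kcal/mol too high, which counts as a hit.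

Every figure that comes next belongs to this same saddle point, and only the bookkeeping changes. Zero-point energy is the vibrational energy that a molecule keeps even at absolute zero. Counting that term gives a barrier of 11.3 kcal/mol in electronic energy with zero-point energy above the separated molecules at ωB97M-V/def2-TZVP//B3LYP-D3(BJ)/def2-SVP in the gas phase. Enthalpy is the next kind, with a barrier of 10.7 kcal/mol in enthalpy above the separated molecules at ωB97M-V/def2-TZVP//B3LYP-D3(BJ)/def2-SVP in the gas phase. Harmonic free energy brings a barrier of 23.4 kcal/mol in free energy (harmonic, 1 atm) above the separated molecules at ωB97M-V/def2-TZVP//B3LYP-D3(BJ)/def2-SVP in the gas phase. The treatment of low modes after Grimme brings a barrier of 23.6 kcal/mol in free energy (low modes after Grimme, 1 atm) above the separated molecules at ωB97M-V/def2-TZVP//B3LYP-D3(BJ)/def2-SVP in the gas phase. Moving to the other standard state, the harmonic treatment shows a barrier of 21.5 kcal/mol in free energy (harmonic, 1 M) above the separated molecules at ωB97M-V/def2-TZVP//B3LYP-D3(BJ)/def2-SVP in the gas phase. The Grimme treatment there shows a barrier of 21.7 kcal/mol in free energy (low modes after Grimme, 1 M) above the separated molecules at ωB97M-V/def2-TZVP//B3LYP-D3(BJ)/def2-SVP in the gas phase.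

Now the starting point of the count. The calculation also has a barrier of 13.6 kcal/mol in electronic energy above the complex of the two partners at ωB97M-V/def2-TZVP//B3LYP-D3(BJ)/def2-SVP in the gas phase. The same start in harmonic free energy has a barrier of 18.1 kcal/mol in free energy (harmonic, 1 M) above the complex of the two partners at ωB97M-V/def2-TZVP//B3LYP-D3(BJ)/def2-SVP in the gas phase.

That leaves the far end of the step, where the bicyclic product lies. The path ends with a reaction energy that comes to -63.9 kcal/mol in electronic energy between the minima at the two ends of the path at B3LYP-D3(BJ)/def2-SVP in the gas phase. The same path has a reaction energy that comes to -71.5 kcal/mol in electronic energy between the minima at the two ends of the path at ωB97M-V/def2-TZVP//B3LYP-D3(BJ)/def2-SVP in the gas phase. The step also has a reaction energy that comes to -76.1 kcal/mol in electronic energy between the separate, relaxed molecules of the two sides at ωB97M-V/def2-TZVP//B3LYP-D3(BJ)/def2-SVP in the gas phase. The blind forecast of -57.0 kcal/mol for the reaction energy in electronic energy between the separate, relaxed molecules of the two sides at ωB97M-V/def2-TZVP//B3LYP-D3(BJ)/def2-SVP in the gas phase was 19.1 kcal/mol too high.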